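Next to the reacting atoms of `CC[S+:8]([CH2:3][CH3:1])[CH-:5]c1ccccc1Cl>>[CH2:1]=[CH2:3].CC[S:8][CH2:5]c1ccccc1Cl` sit an ethyl group on S8 and, on C5, a phenyl ring with a chlorine at the ring position adjacent to the carbon bonded to C5. As drawn, from left to right, this step is an alpha',beta elimination of a free sulfonium ylide over five centres, the ylide carbon taking the beta hydrogen, giving an alkene and a sulfide. In the reactant, S8 bears a positive formal charge and C5 a negative one, and the molecule as a whole is neutral. C5 is bonded directly to S8 and holds one hydrogen. S8 is also bonded to C3, the methylene carbon of a second ethyl group, whose methyl carbon C1 holds three hydrogens, H1 among them. In the drawing, H1-C5 forms, H1-C1 breaks and C3-S8 breaks, while C1-C3 rises to a double bond. New in the products are ethene, built from C1 and C3, and a neutral sulfide in which S8 bears the ethyl group and C5, with C5 now holding two hydrogens beside the ring. B3LYP-D3(BJ)/def2-SVP, gas phase, for energies, geometries and harmonic frequencies alike; in this class one molecule passes through the saddle point, and both barriers count from the reactant at its lowest located minimum. To the electronic barrier is added the change in zero-point energy, the energy that a molecule's vibrations keep even at absolute zero. This step has an electronic barrier of 13.6 kcal/mol; with zero-point energy it stands at 11.0 kcal/mol: a correction of -2.6 kcal/mol. Over 62 counted steps of the class: a median correction of -2.2 kcal/mol, -2.4 kcal/mol to -1.9 kcal/mol for four in five; this step's correction lies under that range. To estimate a further step of this class, take 2.2 kcal/mol off its electronic barrier and expect to be within 0.3 kcal/mol, as for at least four in five counted steps. Here: 11.4 kcal/mol with the median correction, 11.0 kcal/mol by the calculation: 0.4 kcal/mol apart, outside the margin. B3LYP-D3(BJ)/def2-SVP puts this step's electronic barrier too low: on the same geometries ωB97M-V/def2-TZVP gives 23.6 kcal/mol.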